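`[N-:4]=[N+:2]=[O:8].CCOC(=O)[CH:1]=[C:5](C)C>>CCOC(=O)[C@H:1]1[N:4]=[N:2][O:8][C:5]1(C)C`

`[N-:4]=[N+:2]=[O:8].C[C:5](C)=[CH:1]C1CCC1>>C[C:5]1(C)[O:8][N:2]=[N:4][C@H:1]1C1CCC1`

Read from left to right, both reactions drawn here are of one class: each is a 1,3-dipolar cycloaddition of nitrous oxide to an alkene.

The single change between the two structures is the group on C1: the ethoxycarbonyl member has an ester group there, bound through its carbonyl carbon, and the cyclobutyl member has a ring of four carbons, bound through one of them. All else is common to both reactions. Nitrous oxide is a chain of three atoms, N4, N2 and O8, with N2 in the middle, drawn with a positive charge on N2 and a negative charge on N4. The alkene has the double bond C5-C1; C5 bears two methyl groups, and C1 bears one hydrogen and the varied group. Two bonds form: O8-C5 joins the oxygen end of nitrous oxide to the carbon with the methyl groups, and N4-C1 joins the terminal nitrogen to the other alkene carbon. No bond breaks as drawn. C5-C1 drops to a single bond, and O8-N2 drops to a single bond. The varied group thus sits directly on a reacting atom. Each product is a ring of five atoms, C1, N4, N2, O8 and C5, with a nitrogen-nitrogen double bond in the ring.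

Every barrier below is an electronic energy at B3LYP-D3(BJ)/def2-SVP; two barriers that lie 1.0 kcal/mol or less apart count as too close to call; for either member a barrier is the height above the separated molecules; both media use one set of geometries, optimised in the gas phase. The barriers in the gas phase are 24.0 kcal/mol for the ethoxycarbonyl member and 21.6 kcal/mol for the cyclobutyl member; between the two lies a gap of 2.4 kcal/mol, the cyclobutyl member being the lower. In a conductor-like polarizable continuum model of acetonitrile the calculation gives 24.5 kcal/mol for the ethoxycarbonyl member and 21.3 kcal/mol for the cyclobutyl member: the two lie 3.2 kcal/mol apart, and the cyclobutyl member has the lower barrier. The barriers move by +0.5 kcal/mol for the ethoxycarbonyl member and by -0.3 kcal/mol for the cyclobutyl member between the gas phase and the conductor-like model of acetonitrile; taken as the cyclobutyl member's barrier less the ethoxycarbonyl member's, the gap is -2.4 kcal/mol in the gas phase and -3.2 kcal/mol in the conductor-like model of acetonitrile, a move of 0.8 kcal/mol. Among 214 counted pairs that 201 reactions of the class form, a gap moves by 0.5 kcal/mol in the median where a barrier moves by 0.4 kcal/mol (sizes alone), and by 1.0 kcal/mol or less in eight pairs of ten; 120 of the pairs have a gap that is called in the gas phase: in the conductor-like model of acetonitrile the order is kept in 108 of these, turned round in none and too close to call in 12; the count takes in this pair too. Where a further pair of the class comes in, the gap in the conductor-like model of acetonitrile is usually found within 1.0 kcal/mol of the gap in the gas phase; a barrier's own median move, 0.4 kcal/mol, does not exceed a gap's 0.5 kcal/mol; the 1.0 kcal/mol comes from the spread of the gaps' moves and says nothing of the error of the continuum model. The gap of this pair moves by 0.8 kcal/mol, which lies within the 1.0 kcal/mol that covers eight cases of ten; and the order stands: the lower barrier is the cyclobutyl member's in the gas phase and in the conductor-like model of acetonitrile.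

How often such an estimate holds was counted on some computed cases of the class; for further cases it may hold less often.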